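`N=[CH2:7].[H]/N=C\[N:1]=[C:6]=[NH:4]`

Read off the drawing: C7 carries H7, a second hydrogen and a double bond to a nitrogen, while C6 has N1 and N4 as its neighbours, N4 with one hydrogen and N1 with an iminomethyl group: `N=[CH2:7].[H]/N=C\[N:1]=[C:6]=[NH:4]>>[H]/N=C\[NH:1][C:6](=[N:4]/[H])/[CH:7]=N/[H]`. The steps of one class all share one pattern of changing bonds between the same elements; in this step a carbon-carbon bond forms, a hydrogen-nitrogen bond forms, a carbon-hydrogen bond breaks and a carbon-nitrogen double bond becomes a single bond; the members are steps that start from two molecules, taken from a public data set and computed anew. In the steps of one class the same bonds change and the same ones share an atom; the members have at most 10 non-hydrogen atoms.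

The molecule that holds C7 is methanimine, and the nitrogen of its double bond bears one hydrogen. The other molecule is a carbodiimide: C6 is its central carbon, bears no hydrogen, and is doubly bonded to both N1 and N4. The iminomethyl group on N1 has one hydrogen on its carbon and one on its nitrogen, and N1 itself has no hydrogen. In this step two bonds form, C6-C7 and N1-H7, and one breaks, C7-H7. N1-C6 drops to a single bond. At the saddle point C6, C7, H7 and N1 form a four-membered ring, and N4 lies outside it. New in the product is the link between the two molecules: C6 now bears C7 beside N1 and N4, C7 now bears one hydrogen, and N1 now bears the former H7 beside its iminomethyl group.

Both barriers count from the separated molecules, at B3LYP-D3(BJ)/def2-SVP in the gas phase, with geometries and harmonic frequencies of that level; in this class two molecules meet at the saddle point. No vibration is ever at rest; what all of them keep at absolute zero is the zero-point energy, and its change enters the barrier. -1.5 kcal/mol: that is the correction of this step, whose barrier is 64.2 kcal/mol in electronic energy and 62.7 kcal/mol with zero-point energy. 75 steps of the class are counted: their median correction is -1.8 kcal/mol, and four of five run from -2.5 kcal/mol to -0.5 kcal/mol; this step's correction lies inside that range. The rule to carry over: electronic barrier less 1.8 kcal/mol gives the barrier with zero-point energy, within 1.3 kcal/mol for at least four in five counted steps. Applied here the rule yields 62.4 kcal/mol, the calculation 62.7 kcal/mol; that leaves 0.3 kcal/mol, which is inside the margin.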